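`C/[N+:9]([CH2-:3])=[CH:2]/[C:4](C)=[O:8].CC(C)[C:7]#[CH:6]`

The bonds C2-C7 and C3-C6 have to be made in `C/[N+:9]([CH2-:3])=[CH:2]/[C:4](C)=[O:8].CC(C)[C:7]#[CH:6]>>CC(C)[C:7]1=[CH:6][CH2:3][N:9](C)[C@@H:2]1[C:4](C)=[O:8]`. The step drawn here, read from left to right, is a 1,3-dipolar cycloaddition of an azomethine ylide to an alkyne. The ylide `[CH2-:3]/[N+:9](C)=[CH:2]\[C:4](C)=[O:8]` is an open chain of three atoms, C2, N9 and C3, in which N9 bears a methyl group and the positive formal charge, a double bond joins N9 to C2, and C3 is a methylene end with the negative formal charge. C2 carries one hydrogen and an acetyl group, whose carbonyl carbon is C4 and whose oxygen is O8. The alkyne `[CH:6]#[C:7]C(C)C` has a hydrogen on C6 and an isopropyl group on C7. The new bonds pair the acetyl-bearing end of the ylide with the isopropyl-bearing alkyne carbon, and the methylene end with the alkyne carbon that bears hydrogen. C7-C6, a triple bond in the alkyne, is a double bond in the product `C[C:4](=[O:8])[C@@H:2]1[C:7](C(C)C)=[CH:6][CH2:3][N:9]1C`. That product carries no formal charge on N9 or C3, and its five-membered ring runs through C2, C7, C6, C3 and N9, with a single bond from N9 to C2. C2 is a stereocentre there, drawn with one configuration. Every barrier is taken from the separated molecules; the geometries are those optimised in the gas phase, and a solvent model enters by single-point energies on them; the barriers told here are electronic energies, all at B3LYP-D3(BJ)/def2-SVP. In the gas phase this step's barrier is 3.0 kcal/mol; in a conductor-like polarizable continuum model of toluene it is 4.5 kcal/mol, a shift of +1.5 kcal/mol with the change of medium. Across the 142 steps counted in this class, a median shift of +1.4 kcal/mol is found, and a span of +1.0 kcal/mol to +1.7 kcal/mol for eight of ten; this step, itself counted, lies within that span. When a further step of the class is taken up, the barrier in the conductor-like model of toluene is estimated as the one in the gas phase plus 1.4 kcal/mol; the margin on that is 0.4 kcal/mol (so far does the span reach from its median); no error of a continuum model is in that margin, only the spread of the shift. For the step at hand, 3.0 kcal/mol plus 1.4 kcal/mol gives 4.4 kcal/mol; in the conductor-like model of toluene the calculation finds 4.5 kcal/mol, a distance of 0.1 kcal/mol, inside the margin; the barrier in the gas phase, left as it is, lies 1.5 kcal/mol from the value computed in the conductor-like model of toluene.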